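The groups next to the reacting atoms can be read straight off the drawing: `O=[C:7]1[C@H]2[N:3]([CH2:8]1)[CH2:2]2>>O=[CH:7][C@H]1[N+:3]([CH2-:8])=[CH:2]1`. What is called its class here: steps of two public data sets, computed anew, whose bonds form, break and change in order between the same elements and in the same pattern as this one's. C7 is a ketone carbon, and it stands in a four-membered ring with C8, N3 and an unlabelled methine carbon. On one side of C7 sits C8, a methylene group bonded to N3. On the other side sits the methine carbon, which bears one hydrogen and is a stereocentre. A three-membered ring is fused onto the four-membered ring: it is made of N3, C2 and that same methine carbon, and the two rings share the bond between the methine carbon and nitrogen. The starting material therefore has five ring atoms, four of them carbon, and N3 bears no hydrogen. C2 is a methylene group with two hydrogens, and H2 is one of them. C2 and C7 are not bonded to each other; the methine carbon stands between them.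

The step turns one molecule into an isomer. H2 passes from C2 to C7: C2-H2 breaks and C7-H2 forms. C7-C8 breaks in the same step, and the four-membered ring opens. What is new in the product is an aldehyde on the three-membered ring, with C7 bearing the former H2 and its oxygen. N3 now carries a positive charge and a double bond to C2 inside that ring, and C2 bears one hydrogen. C8 stands outside the ring as a methylene group on N3 with a negative charge, and the C8-N3 link is drawn as a single line on both sides of the reaction.

The geometries come from B3LYP-D3(BJ)/def2-SVP; the barriers, electronic energies in the gas phase, count from the minimum at the reactant end of the path. The barrier of this step: 87.3 kcal/mol at M06-2X/def2-TZVP; 87.5 kcal/mol at ωB97M-V/def2-TZVP; the move, +0.2 kcal/mol. Over 79 steps of the class, computed alike, that change has a median of +0.4 kcal/mol; its middle eight tenths run from -0.1 kcal/mol to +0.8 kcal/mol: this step lies inside that span. The class's median move, +0.4 kcal/mol, is small: what counts on a next step of this class computed alike is the allowance: the barrier at M06-2X/def2-TZVP with the median added came within 0.5 kcal/mol of the barrier at ωB97M-V/def2-TZVP in eight of ten or more of these steps. On this step itself 87.3 kcal/mol with the median added gives 87.7 kcal/mol, 0.2 kcal/mol from the 87.5 kcal/mol at ωB97M-V/def2-TZVP: within that allowance; taken as it is, the barrier at M06-2X/def2-TZVP misses that at ωB97M-V/def2-TZVP by 0.2 kcal/mol; this step is itself among the 79 steps counted.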